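The reactant `C=[C:4]([CH2:7][NH2:2])/[C:1](O)=[CH:5]\N` carries an aminomethyl group on C4: the methylene carbon C7 is bonded to C4 and to the amine nitrogen N2, and N2 holds the hydrogen H2. C4 also bears a terminal methylene group and is joined to C1. C1 carries a hydroxyl group and is doubly bonded to C5, and C5 bears an amino group of its own.

Which bonds must change to reach `[CH2:7]=[NH:2]` and `C=[C:4]=[C:1](O)[CH2:5]N`? C5-H2 forms, while N2-H2 breaks and C7-C4 breaks. C7-N2 rises to a double bond, C1-C4 rises to a double bond, and C1-C5 drops to a single bond. At the saddle point the reacting atoms form a ring of six atoms: H2, N2, C7, C4, C1 and C5.

The saddle point and the minima on both sides were optimised at B3LYP-D3(BJ)/def2-SVP; every other level named below is a single point on those structures. How high is the barrier, and how far does the number depend on the level? A convention comes before any energy: what follows is electronic energy at B3LYP-D3(BJ)/def2-SVP in the gas phase wherever nothing else is named, with each barrier counted from the minimum at the reactant end of the path.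

What does the dispersion term do to the barrier? In the calculation, at B3LYP-D3(BJ)/def2-SVP, in electronic energy, the D3(BJ) dispersion term moves the barrier, counted from the minimum at the reactant end of the path, by 0.2 kcal/mol, which counts as about the same.

What does the change to the other level do? Here the computed result is that, in electronic energy in the gas phase, the change from B3LYP-D3(BJ)/def2-SVP to M06-2X/def2-TZVP//B3LYP-D3(BJ)/def2-SVP raises the barrier, counted from the minimum at the reactant end of the path, by 4.3 kcal/mol.

Now the barriers themselves, in the same order of levels. The geometry's own level yields a barrier in electronic energy above the minimum at the reactant end of the path at B3LYP-D3(BJ)/def2-SVP in the gas phase that comes to 61.1 kcal/mol. With the dispersion term left out, the step has a barrier in electronic energy above the minimum at the reactant end of the path at B3LYP/def2-SVP//B3LYP-D3(BJ)/def2-SVP in the gas phase that comes to 61.3 kcal/mol. The remaining single point has a barrier in electronic energy above the minimum at the reactant end of the path at M06-2X/def2-TZVP//B3LYP-D3(BJ)/def2-SVP in the gas phase that comes to 65.4 kcal/mol.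

What lies at the product end of the path? The geometry's own level puts there a reaction energy of 38.0 kcal/mol in electronic energy between the minima at the two ends of the path at B3LYP-D3(BJ)/def2-SVP in the gas phase. Next comes a reaction energy of 35.2 kcal/mol in electronic energy between the minima at the two ends of the path at B3LYP/def2-SVP//B3LYP-D3(BJ)/def2-SVP in the gas phase. The remaining level has a reaction energy of 37.3 kcal/mol in electronic energy between the minima at the two ends of the path at M06-2X/def2-TZVP//B3LYP-D3(BJ)/def2-SVP in the gas phase.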